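`O[CH:3]=[CH2:6].[O:8]=[NH+:5][O-:2]`

The bonds that change lie in a ring of five atoms: C3 and C6 from the enol `C=CO`, and O2, N5 and O8 from its partner `O=[NH+][O-]`. Written with labels, the whole reaction is `O[CH:3]=[CH2:6].[O:8]=[NH+:5][O-:2]>>O[CH:3]1[O:2][NH:5][O:8][CH2:6]1`.

Read off the drawings, the enol has a carbon-carbon double bond between C3, which carries the hydroxyl group, and C6, a plain methylene end. The other molecule is a chain of three atoms with N5 in the middle. N5 carries a hydrogen and a formal positive charge, O2 carries the formal negative charge, and O8 is drawn with a double bond to N5. In the product `O[CH:3]1[CH2:6][O:8][NH:5][O:2]1` the two ends of this chain are tied to the two alkene carbons. C6-O8 forms, and C3-O2 forms. C3-C6 drops to a single bond. N5-O8 drops to a single bond as well. The hydroxyl group stays on C3 and the hydrogen stays on N5. The product is a saturated heterocycle with no formal charges left.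

That leaves a handful of questions for anyone who wants to know how this ring closure runs. Does the path pass through an intermediate? Where along the bond changes does the top of the hill lie? How high is that hill? And what do the two new carbon-oxygen bonds look like at each end of the journey?

Two conventions are needed for what comes next. For the energies, the level is B3LYP-D3(BJ)/def2-SVP in the gas phase and the energies are given in electronic energy, unless something else is named; a barrier is counted from the complex of the two partners. For the bonds, by bond order is meant the Wiberg bond order in the IAO basis.

On the matter of an intermediate, the path runs in one stage.

Now walk the path from the reactant end, keeping an eye on the two gaps between the oxygen ends and the alkene carbons. In the calculation, 3% into the stretch of the path in which the bonds change, the electronic energy at B3LYP-D3(BJ)/def2-SVP in the gas phase stands at 16.2 kcal/mol above the complex of the two partners; C6-O8 is 2.47 Å long (bond order 0.06), C3-O2 is 2.46 Å long (0.05).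

The next thing to look for is the summit itself. According to the computed path, the transition state comes at 55% of the stretch of the path in which the bonds change. As a verdict on its place, judged by how far the bond changes have come, the transition state is central. The two new bonds each have a marker of their own on this scale: C6-O8 is half changed at 54% of the stretch of the path in which the bonds change, and C3-O2 is half changed at 59% of that stretch.

How high is the summit? The path's own answer is a 37.1 kcal/mol barrier in electronic energy above the complex of the two partners at B3LYP-D3(BJ)/def2-SVP in the gas phase. A second energy on the same geometries comes out as a 37.8 kcal/mol barrier in electronic energy above the complex of the two partners at ωB97M-V/def2-TZVP//B3LYP-D3(BJ)/def2-SVP in the gas phase.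

What remains is the product end, where the same two carbon-oxygen contacts are again the thing to inspect, along with the energy. There, 98% into the stretch of the path in which the bonds change, the electronic energy at B3LYP-D3(BJ)/def2-SVP in the gas phase stands at 7.5 kcal/mol above the complex of the two partners; C6-O8 is 1.48 Å long (bond order 0.93), C3-O2 is 1.54 Å long (0.86).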